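`C[C:4](=[CH2:5])[CH2:6][S@@:9](C)=[N:7]C(=O)C1CCC1`

In the reactant, sulfur S9 carries a methyl group, the methylene C6 and a double bond to N7, and N7 bears an acyl group built on a cyclobutane ring. Next to C6 stands C4, which holds a methyl group and a double bond to the terminal methylene C5. Through these labels the reaction reads `C[C:4](=[CH2:5])[CH2:6][S@@:9](C)=[N:7]C(=O)C1CCC1>>C[C:4]([CH2:5][N:7](C(=O)C1CCC1)[S:9]C)=[CH2:6]`. The step drawn here, read from left to right, is a [2,3] rearrangement of an allyl sulfilimine to an N-allyl sulfenamide. In the product, N7 holds C5, the acyl group and S9, and S9 keeps its methyl group. C5-N7 forms and C6-S9 breaks in the same step, while C4-C6 rises to a double bond and both C5-C4 and N7-S9 drop to single bonds.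

How high is the barrier of this step? And what becomes of that number once the kind of energy, the level or the medium changes? Unless the sentence names something else, read every energy as electronic energy at ωB97M-V/def2-TZVP on geometries from B3LYP-D3(BJ)/def2-SVP in the gas phase and every barrier as measured from the reactant at its lowest located minimum. Under this convention, the step faces a barrier that comes to 25.4 kcal/mol in electronic energy above the reactant at its lowest located minimum at ωB97M-V/def2-TZVP//B3LYP-D3(BJ)/def2-SVP in the gas phase.

Zero-point energy is the next term, and with it the step has a barrier that comes to 24.6 kcal/mol in electronic energy with zero-point energy above the reactant at its lowest located minimum at ωB97M-V/def2-TZVP//B3LYP-D3(BJ)/def2-SVP in the gas phase. Enthalpy comes next, with a barrier that comes to 24.3 kcal/mol in enthalpy above the reactant at its lowest located minimum at ωB97M-V/def2-TZVP//B3LYP-D3(BJ)/def2-SVP in the gas phase. Both terms can also be read as shifts. Going from electronic energy to electronic energy with zero-point energy at B3LYP-D3(BJ)/def2-SVP in the gas phase moves the barrier, counted from the reactant at its lowest located minimum, by 0.8 kcal/mol: the two values count as about the same. Going from electronic energy to enthalpy at B3LYP-D3(BJ)/def2-SVP in the gas phase lowers the barrier, counted from the reactant at its lowest located minimum, by 1.1 kcal/mol.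

The free energy brings a barrier that comes to 25.0 kcal/mol in free energy (harmonic, 1 atm) above the reactant at its lowest located minimum at ωB97M-V/def2-TZVP//B3LYP-D3(BJ)/def2-SVP in the gas phase. Treating the low modes separately brings a barrier that comes to 24.8 kcal/mol in free energy (low modes after Grimme, 1 atm) above the reactant at its lowest located minimum at ωB97M-V/def2-TZVP//B3LYP-D3(BJ)/def2-SVP in the gas phase. The standard state of a free energy for a dissolved species is the reference concentration at which each species is taken to be present. On that reference, the harmonic treatment gives a barrier that comes to 25.0 kcal/mol in free energy (harmonic, 1 M) above the reactant at its lowest located minimum at ωB97M-V/def2-TZVP//B3LYP-D3(BJ)/def2-SVP in the gas phase. The treatment of the low modes gives a barrier that comes to 24.8 kcal/mol in free energy (low modes after Grimme, 1 M) above the reactant at its lowest located minimum at ωB97M-V/def2-TZVP//B3LYP-D3(BJ)/def2-SVP in the gas phase.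

What happens when the geometries stay and the method of the energy changes? In the calculation, the barrier in electronic energy above the reactant at its lowest located minimum in the gas phase, always with the saddle point and the minima on both sides as optimised at B3LYP-D3(BJ)/def2-SVP, comes to 14.0 kcal/mol at B3LYP-D3(BJ)/def2-SVP, 19.9 kcal/mol at M06-2X/6-31G(d), 17.6 kcal/mol at PBE0-D3(BJ)/def2-SVP, 24.1 kcal/mol at ωB97X-D/def2-TZVP and 25.4 kcal/mol at ωB97M-V/def2-TZVP. Each of these values can be set against the one from the geometry's own method. In the first case, from B3LYP-D3(BJ)/def2-SVP to M06-2X/6-31G(d)//B3LYP-D3(BJ)/def2-SVP the barrier, counted from the reactant at its lowest located minimum, rises by 5.9 kcal/mol; both barriers are in electronic energy in the gas phase. In the second, from B3LYP-D3(BJ)/def2-SVP to PBE0-D3(BJ)/def2-SVP//B3LYP-D3(BJ)/def2-SVP the barrier, counted from the reactant at its lowest located minimum, rises by 3.6 kcal/mol; both barriers are in electronic energy in the gas phase. In the third, from B3LYP-D3(BJ)/def2-SVP to ωB97X-D/def2-TZVP//B3LYP-D3(BJ)/def2-SVP the barrier, counted from the reactant at its lowest located minimum, rises by 10.1 kcal/mol; both barriers are in electronic energy in the gas phase.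

Continuum media are the last setting on the list, and two solvents appear, each under two models. For the first solvent, the barrier, counted from the reactant at its lowest located minimum, rises by 4.3 kcal/mol on the way from the gas phase into a conductor-like polarizable continuum model of acetonitrile, at B3LYP-D3(BJ)/def2-SVP, in electronic energy. Its second model gives this result: the barrier, counted from the reactant at its lowest located minimum, rises by 3.7 kcal/mol on the way from the gas phase into the SMD (solvation model based on density) continuum model of acetonitrile, at B3LYP-D3(BJ)/def2-SVP, in electronic energy. For the other solvent, the barrier, counted from the reactant at its lowest located minimum, rises by 2.3 kcal/mol on the way from the gas phase into a conductor-like polarizable continuum model of toluene, at B3LYP-D3(BJ)/def2-SVP, in electronic energy. Its second model gives this result: the barrier, counted from the reactant at its lowest located minimum, rises by 1.4 kcal/mol on the way from the gas phase into the SMD (solvation model based on density) continuum model of toluene, at B3LYP-D3(BJ)/def2-SVP, in electronic energy.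

Where does the step lead? The step shows a reaction energy of -27.0 kcal/mol in electronic energy between the minima at the two ends of the path at B3LYP-D3(BJ)/def2-SVP in the gas phase. The step has a reaction energy of -21.2 kcal/mol in electronic energy between the minima at the two ends of the path at ωB97M-V/def2-TZVP//B3LYP-D3(BJ)/def2-SVP in the gas phase.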